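The ring of atoms in which the bonds change holds five atoms at the saddle point of `COC[N:7]=[N+:8]=[N-:2].COB(OC)[C:9]#[CH:3]>>COC[n:7]1[n:8][n:2][c:9](B(OC)OC)[cH:3]1`. They are N7, N8 and N2 of the azide and C9 and C3 of the alkyne. As drawn, from left to right, this step is a 1,3-dipolar cycloaddition of an azide to an alkyne.

What are the two molecules? The azide `COC[N:7]=[N+:8]=[N-:2]` carries a chain of three nitrogen atoms. N7 is bonded to a methylene carbon, N8 stands in the middle with a positive formal charge, and N2 stands at the free end with a negative formal charge. Double bonds join N7 to N8 and N8 to N2. The alkyne `[CH:3]#[C:9]B(OC)OC` has a triple bond between C9 and C3. C9 carries a boron atom, and C3 carries a hydrogen atom.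

Which end of the azide meets which end of the alkyne? As drawn, the nitrogen that carries the methylene carbon meets the carbon that carries hydrogen, and the free terminal nitrogen meets the carbon that carries boron. In labels, the new bonds are N7-C3 and N2-C9.

What happens to the bonds? Two bonds form, N7-C3 and N2-C9, and nothing breaks. N7-N8, N8-N2 and C3-C9 are present on both sides of the arrow, and all three stay as links of the new ring. The product is `COCn1cc(B(OC)OC)nn1`, in which the azide chain and the alkyne unit have closed into one ring.

What does the step bear at the reacting atoms? N7 carries a methoxymethyl group: its methylene carbon sits directly on N7, and the oxygen of the methoxy part sits next to that carbon. N8 and N2 carry no group at all, in the azide or in the product. C9 carries the boron atom, and that boron bears two methoxy groups, so two oxygen atoms stand next to the boron. C3 carries its hydrogen atom on both sides of the arrow. The product keeps all of these groups in place: the methoxymethyl group on N7, the boron with its two methoxy groups on C9, and the hydrogen on C3.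

A bond's progress is the share made of its change in Wiberg bond order from end to end of the path; the energies, electronic, in the gas phase, at B3LYP-D3(BJ)/def2-SVP, count from the complex of the two partners.

The barrier comes to 17.7 kcal/mol, the reaction energy to -63.5 kcal/mol.

The saddle point has N7-C3 at 2.05 Å (bond order 0.35) and N2-C9 at 2.32 Å (bond order 0.27).

There the two forming bonds have come 24% of their way on the mean; in its class, 145 steps computed alike, the median is 22% and eight of ten lie between 21% and 24%: this step lies at the upper edge of that span, within a point of its end.

Cut in two at their median reaction energy, -66.6 kcal/mol, these steps stand so: the more downhill half has its saddle points at a median of 21%, the other half at 22%: within a point of each other: in this class the two halves do not part; this step is of the less downhill half.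

Three classes, computed alike and ordered by their median reaction energies, each with that median and, behind it, the median of how far the bonds have come at its saddle points: this step's class, 145 steps: -66.6 kcal/mol, 22%; a propargyl Claisen-type [3,3]-sigmatropic rearrangement to an allene, 120 steps: -24.9 kcal/mol, 38%; an azide-tetrazole ring closure, 382 steps: +0.9 kcal/mol, 36%.

A next step of this step's class has 2 points to allow for around the class's median: eight of ten or more of its steps keep within that. At the more reliable ωB97M-V/def2-TZVP the median reaction energy for the azide-tetrazole ring closure would be about -5 kcal/mol in place of +0.9 kcal/mol, so over half of the steps counted for it are downhill, not uphill.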